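Two molecules are drawn: formaldehyde, a carbonyl group on a methylene carbon, and an amidine whose central carbon carries a methylimino nitrogen on one side and a hydrazine-type nitrogen, bearing an amino group and a hydrogen, on the other.

`[O:5]=[CH2:9].C/[N:7]=[CH:6]\[NH:3]N>>C[N:7]([O:5][CH3:9])/[CH:6]=[N:3]/N`

In the product a methoxy group sits on the methyl-bearing nitrogen. C9-H3 and N7-O5 form, and N3-H3 breaks. The reacting atoms form a ring of six atoms at the transition state.

In the calculation, where the path begins, the two partners lie side by side in one complex.

Atom by atom, the IAO charge, at B3LYP-D3(BJ)/def2-SVP, in e at the reactant end of the path, then at the transition state, then at the product end: H3 0.26, 0.15, 0.12; N3 -0.26, -0.16, -0.23; C6 0.10, 0.07, 0.05; N7 -0.32, -0.17, -0.02; O5 -0.35, -0.40, -0.30; C9 0.15, -0.11, -0.18.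

C9 is the carbon of formaldehyde, bonded to the carbonyl oxygen O5 and to two hydrogens; in the product it is the methoxy carbon. By the computed charges, the largest shift toward negative charge among the named atoms on the way to the transition state is C9's: 0.26 e.

N7 is the imine nitrogen of the amidine, with a methyl group on one side and the central carbon C6 on the other. In the same set of charges, among the named atoms N7 has become more positive by 0.15 e on the way to the transition state, more than any other.

Bond by bond, the Wiberg order (IAO basis, at B3LYP-D3(BJ)/def2-SVP) at the reactant end of the path, the transition state, the product end: C9-H3 0.00, 0.64, 0.95; N7-O5 0.00, 0.31, 0.96; N3-H3 0.89, 0.25, 0.00; C6-N3 1.12, 1.33, 1.76; N7-C6 1.84, 1.55, 1.11; C9-O5 1.97, 1.32, 0.97.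

H3 is the hydrogen on N3, the nitrogen that also holds the amino group, and O5 is the atom that ends up between N7 and C9. The optimised path shows that of the bonds that form or break, N3-H3, which breaks, has come furthest at the transition state, 72% of its change in bond order, and N7-O5, which forms, least, 32%.

The transition state has a single imaginary frequency of 568i cm-1; of the stretching of the three forming and breaking bonds in that mode N3-H3 makes up the largest share, 65%.

Added up over the changing bonds that end at one atom, the Wiberg orders at the reactant end of the path, at the transition state and at the product end come to: C9 (C9-H3 and C9-O5): 1.97, 1.96, 1.92, the same within 0.10 at all three; N7 (N7-O5 and N7-C6): 1.84, 1.86, 2.07, at the transition state neither lowest nor highest by as much as 0.10.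

For the passage of formaldehyde and the amidine through the ring of six atoms, the calculation gives a barrier in electronic energy above the separated molecules at ωB97M-V/def2-TZVP//B3LYP-D3(BJ)/def2-SVP in the gas phase that comes to 60.6 kcal/mol.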